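`Cc1ccc[n:4]c1.[CH2:5]1[O:7][O:6]1`

Let us start with what is on the board. We have a pyridine ring with a methyl group on a ring carbon, and one further ring carbon separates that position from N4. N4 itself carries no substituent. Its partner is a three-membered ring of the methylene carbon C5, O6 and O7, with O6 and O7 bonded to each other.

The reaction we want to think through is `Cc1ccc[n:4]c1.[CH2:5]1[O:7][O:6]1>>Cc1ccc[n+:4]([O-:7])c1.[CH2:5]=[O:6]`.

As drawn, from left to right, this step is an oxidation of a pyridine at nitrogen to its N-oxide by a dioxirane.

Comparing the two sides, N4-O7 forms, O7-O6 breaks, O7-C5 breaks, and O6-C5 rises to a double bond. So O7 ends up on N4, and C5 with O6 ends up as formaldehyde.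

From these structures the forecaster pictured a polar, closed-shell displacement at oxygen. The forecaster reasoned that the lone pair of N4 would attack O7 and push into the weak peroxide bond. The forecaster judged that the ring should be a powerful oxygen donor. The forecaster thought that the methyl group should raise the nucleophilicity of N4 slightly. The forecaster expected a barrier above that of a tertiary alkylamine with the same ring and below that of an alkene epoxidation by it. For the overall energy the forecaster expected that losing the ring and the weak peroxide bond and gaining the carbonyl double bond should pay very well. The forecaster thought the new nitrogen-oxygen bond would be dative and only moderately strong, and it expected the step to run downhill.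

Before any number, one convention: energies are given in electronic energy at ωB97M-V/def2-TZVP//B3LYP-D3(BJ)/def2-SVP in the gas phase and a barrier is counted from the separated molecules, unless something else is named. The saddle point has a barrier of 19.8 kcal/mol above the separated molecules, in electronic energy at ωB97M-V/def2-TZVP//B3LYP-D3(BJ)/def2-SVP in the gas phase. On the height of that climb: the blind forecast of 14.0 kcal/mol for the barrier in electronic energy above the separated molecules at ωB97M-V/def2-TZVP//B3LYP-D3(BJ)/def2-SVP in the gas phase came out 5.8 kcal/mol too low.

Now we walk through the kinds of energy. With zero-point energy included we have a barrier of 19.8 kcal/mol above the separated molecules, in electronic energy with zero-point energy at ωB97M-V/def2-TZVP//B3LYP-D3(BJ)/def2-SVP in the gas phase. Enthalpy comes next, with a barrier of 19.8 kcal/mol above the separated molecules, in enthalpy at ωB97M-V/def2-TZVP//B3LYP-D3(BJ)/def2-SVP in the gas phase. The harmonic treatment then brings us to a barrier of 30.0 kcal/mol above the separated molecules, in free energy (harmonic, 1 atm) at ωB97M-V/def2-TZVP//B3LYP-D3(BJ)/def2-SVP in the gas phase.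

Grimme's treatment of low modes gives each vibration an entropy between that of a harmonic oscillator and that of a free rotor, closer to the rotor the softer the vibration, and it leaves zero-point energy and enthalpy harmonic. With it we reach a barrier of 31.0 kcal/mol above the separated molecules, in free energy (low modes after Grimme, 1 atm) at ωB97M-V/def2-TZVP//B3LYP-D3(BJ)/def2-SVP in the gas phase.

The standard state is the last thing on our list. Changing it in the harmonic treatment gives a barrier of 28.1 kcal/mol above the separated molecules, in free energy (harmonic, 1 M) at ωB97M-V/def2-TZVP//B3LYP-D3(BJ)/def2-SVP in the gas phase. With Grimme's low modes we write a barrier of 29.1 kcal/mol above the separated molecules, in free energy (low modes after Grimme, 1 M) at ωB97M-V/def2-TZVP//B3LYP-D3(BJ)/def2-SVP in the gas phase.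

Now we move the zero. The saddle point then shows a barrier of 24.5 kcal/mol above the complex of the two partners, in electronic energy at ωB97M-V/def2-TZVP//B3LYP-D3(BJ)/def2-SVP in the gas phase. Taking free energy on this zero, we have a barrier of 25.2 kcal/mol above the complex of the two partners, in free energy (harmonic, 1 M) at ωB97M-V/def2-TZVP//B3LYP-D3(BJ)/def2-SVP in the gas phase.

How far apart do the two zeros lie? Counted from the complex of the two partners the barrier in electronic energy at B3LYP-D3(BJ)/def2-SVP in the gas phase is 6.7 kcal/mol higher than counted from the separated molecules. One caution: in a basis of this size each partner borrows the other's basis functions once the two are close, which lowers the complex and the transition state by a few kcal/mol against the separated molecules (basis-set superposition).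

Where does the step lead? The step has a reaction energy that comes to -30.4 kcal/mol between the minima at the two ends of the path, in electronic energy at ωB97M-V/def2-TZVP//B3LYP-D3(BJ)/def2-SVP in the gas phase. It also has a reaction energy that comes to -27.9 kcal/mol between the separate, relaxed molecules of the two sides, in electronic energy at ωB97M-V/def2-TZVP//B3LYP-D3(BJ)/def2-SVP in the gas phase. The blind forecast of -33.0 kcal/mol for the reaction energy in electronic energy between the separate, relaxed molecules of the two sides at ωB97M-V/def2-TZVP//B3LYP-D3(BJ)/def2-SVP in the gas phase came out 5.1 kcal/mol too low. We close with a reaction energy that comes to -36.9 kcal/mol between the minima at the two ends of the path, in electronic energy at B3LYP-D3(BJ)/def2-SVP in the gas phase.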